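What could the forecaster see, and what was hidden from it? It had the drawn structures, the list of bonds that change, the method and the medium. It had no energy, no length and no bond order from the calculation.

The structures themselves say a good deal. The reactant is `OC[C:3](/[CH:6]=[CH:1]\[CH:7]=[CH2:9])=[O:8]`. A chain of six atoms runs from the carbonyl oxygen O8 through C3, C6, C1 and C7 to the terminal methylene carbon C9. A hydroxymethyl group sits on C3. In the product `OC[C:3]1=[CH:6][CH:1]=[CH:7][CH2:9][O:8]1` the two ends of that chain are joined, so a six-membered ring has closed. One bond is new, C9-O8, which forms. Around it the double bonds move. C7-C1 rises to a double bond and C6-C3 rises to a double bond. C9-C7 drops to a single bond, C1-C6 drops to a single bond, and C3-O8 drops to a single bond.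

From this the forecaster reasoned that the step is a pericyclic ring closure of six electrons. It reasoned that the cis geometry drawn at the central double bond should let the oxygen end and the methylene end approach each other. The hydroxymethyl group was expected to act as a spectator. The forecaster thought that an oxygen terminus should make the closure easier than an all-carbon one. It also expected the energy change to be close to balanced, since the forecaster judged that the bonds traded would roughly offset one another. With such a balance, the forecaster argued that the transition state should be central. The new contact was expected at a distance usual for forming bonds in six-electron cyclizations, and the forecaster thought that it should be somewhat shorter than a carbon-carbon one because oxygen is smaller.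

What has to be known to begin with? Whether there is one saddle point of the right kind between the two structures. In the calculation the path has a single stage, and the saddle point carries a single imaginary frequency of 471i cm-1.

How close have the two chain ends come there? The optimised structure has C9-O8 measuring 1.94 Å at the transition state, against C9-O8 measuring 1.44 Å at the product end of the path. On that distance: the blind forecast of 2.05 Å for C9-O8 at the transition state was 0.11 Å too long, which counts as a hit.

A length alone does not tell how much bond there is. One convention is needed here: bond orders are Wiberg bond orders in the IAO basis and charges are IAO charges, at B3LYP-D3(BJ)/def2-SVP. The new contact shows a bond order of 0.41 for C9-O8 at the transition state, and C9-O8 has covered 41% of the way to its product bond order. What of the bonds that are drawn as gaining double-bond character? The analysis assigns a bond order of 1.44 for C7-C1 and a bond order of 1.31 for C6-C3. And the three drawn as giving it up? They come with a bond order of 1.40 for C9-C7, a bond order of 1.40 for C1-C6 and a bond order of 1.48 for C3-O8. Does charge shift between the two ends on the way? The methylene carbon carries -0.23 e on C9 at the reactant end of the path and -0.09 e on C9 at the transition state. The oxygen carries -0.42 e on O8 at the reactant end of the path and -0.38 e on O8 at the transition state. Where along the path, then, does the saddle point lie? The blind forecast that the transition state would be central holds: the saddle point is central.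

Energies remain, and they need their convention: the level is B3LYP-D3(BJ)/def2-TZVP//B3LYP-D3(BJ)/def2-SVP in the gas phase and the energies are given in electronic energy, unless something else is named; a barrier is counted from the reactant at its lowest located minimum. How do the two sides compare? The ring closure has a reaction energy of 5.9 kcal/mol in electronic energy between the separate, relaxed molecules of the two sides at B3LYP-D3(BJ)/def2-TZVP//B3LYP-D3(BJ)/def2-SVP in the gas phase. How high is the climb? The computed profile yields a barrier in electronic energy above the reactant at its lowest located minimum at B3LYP-D3(BJ)/def2-TZVP//B3LYP-D3(BJ)/def2-SVP in the gas phase that comes to 23.6 kcal/mol. As for that height, the blind forecast of 27.0 kcal/mol for the barrier in electronic energy above the reactant at its lowest located minimum at B3LYP-D3(BJ)/def2-TZVP//B3LYP-D3(BJ)/def2-SVP in the gas phase was 3.4 kcal/mol too high.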